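A: The bonds to make and break stand in `Br[C:9]#[C:4][CH2:5][O:7][CH:8]=[CH2:3]>>Br[C:9]([CH2:3][CH:8]=[O:7])=[C:4]=[CH2:5]`: C3-C9 forms and O7-C5 breaks.

B: What else must change in the drawing to reach the product?

A: C8-O7 rises to a double bond, and C3-C8 drops to a single bond. C5-C4 rises to a double bond, and C4-C9 drops from a triple to a double bond. C9 keeps its bromine, and C4 now carries a double bond on each side.

B: What is the name of this step?

A: The step drawn here, read from left to right, is a propargyl Claisen-type [3,3]-sigmatropic rearrangement to an allene.

B: And the saddle point?

A: At the saddle point the reacting atoms form a ring of six atoms: C3, C8, O7, C5, C4 and C9. The saddle point and the minima on both sides were optimised at B3LYP-D3(BJ)/def2-SVP, and every other level is a single point on those geometries.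

B: So the questions are open. How far does each other level stand from the geometry's own level? How high is the barrier at each level? What is the reaction energy at each?

A: Unless something else is named, an energy here is an electronic energy at B3LYP-D3(BJ)/def2-SVP in the gas phase and a barrier is counted from the reactant at its lowest located minimum.

B: Shifts ahead of barriers, then. What does B3LYP-D3(BJ)/def2-TZVP do, with the basis set changed and the functional kept?

A: With B3LYP-D3(BJ)/def2-SVP as the reference, B3LYP-D3(BJ)/def2-TZVP//B3LYP-D3(BJ)/def2-SVP moves the barrier, counted from the reactant at its lowest located minimum, by no more than 0.3 kcal/mol, in electronic energy in the gas phase: the two values count as about the same.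

B: And PBE0-D3(BJ)/def2-SVP, with the functional changed and the basis set kept?

A: With B3LYP-D3(BJ)/def2-SVP as the reference, PBE0-D3(BJ)/def2-SVP//B3LYP-D3(BJ)/def2-SVP moves the barrier, counted from the reactant at its lowest located minimum, by no more than 0.2 kcal/mol, in electronic energy in the gas phase: the two values count as about the same.

B: With both changed, at PBE0-D3(BJ)/def2-TZVP?

A: With B3LYP-D3(BJ)/def2-SVP as the reference, PBE0-D3(BJ)/def2-TZVP//B3LYP-D3(BJ)/def2-SVP moves the barrier, counted from the reactant at its lowest located minimum, by no more than 0.8 kcal/mol, in electronic energy in the gas phase: the two values count as about the same.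

B: That leaves ωB97M-V/def2-TZVP.

A: With B3LYP-D3(BJ)/def2-SVP as the reference, ωB97M-V/def2-TZVP//B3LYP-D3(BJ)/def2-SVP gives a barrier, counted from the reactant at its lowest located minimum, that is 4.2 kcal/mol higher, in electronic energy in the gas phase.

B: Now the barriers themselves, in that order, with the geometry's own level at the head.

A: On the geometries optimised at B3LYP-D3(BJ)/def2-SVP, the saddle point's and those of the minima on both sides, the barrier in electronic energy above the reactant at its lowest located minimum in the gas phase comes to 27.4 kcal/mol at B3LYP-D3(BJ)/def2-SVP, 27.1 kcal/mol at B3LYP-D3(BJ)/def2-TZVP, 27.2 kcal/mol at PBE0-D3(BJ)/def2-SVP, 26.6 kcal/mol at PBE0-D3(BJ)/def2-TZVP and 31.6 kcal/mol at ωB97M-V/def2-TZVP.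

B: And the reaction energies, in the same order?

A: The geometry's own level gives a reaction energy of -27.5 kcal/mol at B3LYP-D3(BJ)/def2-SVP in the gas phase, in electronic energy, between the reactant and the product, each at its lowest located minimum. Next stands a reaction energy of -27.6 kcal/mol at B3LYP-D3(BJ)/def2-TZVP//B3LYP-D3(BJ)/def2-SVP in the gas phase, in electronic energy, between the reactant and the product, each at its lowest located minimum. Then comes a reaction energy of -27.7 kcal/mol at PBE0-D3(BJ)/def2-SVP//B3LYP-D3(BJ)/def2-SVP in the gas phase, in electronic energy, between the reactant and the product, each at its lowest located minimum. The level with both changed gives a reaction energy of -27.2 kcal/mol at PBE0-D3(BJ)/def2-TZVP//B3LYP-D3(BJ)/def2-SVP in the gas phase, in electronic energy, between the reactant and the product, each at its lowest located minimum. For the remaining level there is a reaction energy of -26.0 kcal/mol at ωB97M-V/def2-TZVP//B3LYP-D3(BJ)/def2-SVP in the gas phase, in electronic energy, between the reactant and the product, each at its lowest located minimum.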